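Question: for the rearrangement `C[C@H:7]1C[C@H:4]1[CH2:6][CH:3]=[O:8]>>C[C@H:7]1C[C@@H:4]([O+:8]=[CH-:3])[CH2:6]1`, what would one forecast from the structures alone for the barrier, for the two forming bonds and for the position of the transition state, and what does the calculation give?

The forecaster thought at once of a skeletal rearrangement in a single event. The drawn structures set the frame for that. The reactant `C[C@H:7]1C[C@H:4]1[CH2:6][CH:3]=[O:8]` carries a three-membered ring with a methyl group on C7 and a side chain on C4. In that side chain the methylene C6 is bonded to C4 and to the aldehyde carbon C3, and C3 bears the oxygen O8. In the product `[CH-:3]=[O+:8][C@H:4]1[CH2:6][C@@H:7](C)C1` the ring has four members, O8 sits on C4, and C3 holds only one hydrogen and its link to O8, drawn with a negative formal charge on C3 and a positive one on O8. Four bonds have to change. C7-C4 breaks and C6-C3 breaks. C7-C6 forms and C4-O8 forms. The reacting atoms make up a ring of five atoms at the transition state.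

The forecaster reasoned that turning a closed-shell aldehyde into a species with a divalent carbon should cost a great deal of energy. It reasoned that the oxygen lone pair would give only partial relief at C3. The methyl group on C7 was expected to help the changes at that carbon only mildly. The forecaster argued that four bonds changing at once should put the barrier above the cost of making the product alone. The forecaster inferred that the saddle point should look like the high-energy product. On the two new bonds, the forecaster expected both to be largely made at the saddle point, and it guessed distances for them accordingly. The two breaking bonds were expected to be on their way to cleavage there.

Now the calculation, beginning with geometry. The located saddle point has a single imaginary frequency of 764i cm-1. In the starting minimum the calculation gives a C6-C3 distance of 1.51 Å at the reactant end of the path and a C7-C4 distance of 1.51 Å. The saddle point shows C7-C6 at 1.98 Å and C4-O8 at 2.04 Å and C6-C3 at 2.30 Å and C7-C4 at 1.89 Å at the transition state. For reference, the finished four-membered ring has a C7-C6 distance of 1.56 Å at the product end of the path, and the new link to oxygen ends as a C4-O8 distance of 1.45 Å. Between the two breaking bonds, C7-C4 at the transition state, 1.89 Å, is shorter than C6-C3, 2.30 Å.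

How far has each bond changed? A word on the measures comes before that: the charges are IAO charges and the bond orders are of Wiberg's kind, in the IAO basis, at B3LYP-D3(BJ)/def2-SVP. For the forming pair, C7-C6 stands at 51% of its change in bond order at the transition state, and C4-O8 stands at 36% of its change in bond order. For the breaking pair, C6-C3 stands at 70% of its change in bond order, and C7-C4 stands at 63% of its change in bond order. Over all of them, on average the four forming and breaking bonds stand at 55% of their change in bond order. The carbonyl link itself appears as C3-O8 with a bond order of 1.85. As for the sequence, along the path C6-C3 changes before C4-O8, and along the path the bonds change in one stage.

The charges tell where the electrons go at the carbon that is cut loose. The calculation gives 0.27 e on C3 at the reactant end of the path and then -0.08 e on C3 at the transition state. Its oxygen neighbour holds -0.37 e on O8 at the reactant end of the path and -0.33 e on O8 at the transition state.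

What moves in the imaginary mode? Among the stretches, of the stretching of the four forming and breaking bonds in the imaginary mode, C7-C6 makes up 40%, and of the stretching of the four forming and breaking bonds in the imaginary mode, C6-C3 makes up 32%.

The energies come next, and their convention has to be fixed: barriers are counted from the minimum at the reactant end of the path; unless something else is named they are given in electronic energy, in the gas phase, at ωB97M-V/def2-TZVP//B3LYP-D3(BJ)/def2-SVP. The calculation gives a reaction energy of 58.5 kcal/mol in electronic energy between the minima at the two ends of the path at ωB97M-V/def2-TZVP//B3LYP-D3(BJ)/def2-SVP in the gas phase. For the climb to the saddle point it gives a barrier of 110.0 kcal/mol in electronic energy above the minimum at the reactant end of the path at ωB97M-V/def2-TZVP//B3LYP-D3(BJ)/def2-SVP in the gas phase.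

The verdicts go item by item. On the height of the climb: the blind forecast of 68.0 kcal/mol for the barrier in electronic energy above the minimum at the reactant end of the path at ωB97M-V/def2-TZVP//B3LYP-D3(BJ)/def2-SVP in the gas phase came out 42.0 kcal/mol too low. On the new ring bond: the blind forecast of 1.90 Å for C7-C6 at the transition state came out 0.08 Å too short, which counts as a hit. On the new bond to oxygen: the forecast of 1.80 Å for C4-O8 came out 0.24 Å too short. On the place of the saddle point along the path: the blind forecast that the transition state would be late does not hold: the transition state is central.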